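`CC[C:7](C)=[N+:1]=[N-:6].N#CC[C:9]#[CH:2]`

What happens to this ring closure when the cyanomethyl group on C9 is replaced by a 1,3-dioxolan-2-yl group?

Good question. The single change is that group on C9; everything else stays as drawn. Start with the cyanomethyl member: `CC[C:7](C)=[N+:1]=[N-:6].N#CC[C:9]#[CH:2]>>CC[C@:7]1(C)[N:1]=[N:6][C:9](CC#N)=[CH:2]1`. In the other member, the same partner `CCC(C)=[N+]=[N-]` meets `[CH:2]#[C:9]C1OCCO1`. The cyanomethyl group reaches C9 through a methylene carbon that carries the cyano group. The 1,3-dioxolan-2-yl group reaches C9 through a ring carbon that carries two oxygens.

Now place the change relative to the reacting atoms. C9 and C2 are the two carbons of the triple bond. N6-C9 forms at one of them and C7-C2 forms at the other. The varied group therefore sits directly on an atom that gains a bond, and C2 stands next to that atom.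

This leaves three questions for you to keep in mind. How high is each barrier? What does the new bond at C9 look like at each transition state? And what about the new bond at C2, one atom further from the group?

Take the barrier. Here, energies are given in electronic energy at ωB97M-V/def2-TZVP//B3LYP-D3(BJ)/def2-SVP in the gas phase and a barrier is counted from the complex of the two partners, unless something else is named. Turning to the two members, from the cyanomethyl member to the 1,3-dioxolan-2-yl member the barrier in electronic energy above the complex of the two partners at ωB97M-V/def2-TZVP//B3LYP-D3(BJ)/def2-SVP in the gas phase goes up by 1.7 kcal/mol, from 13.2 kcal/mol to 14.9 kcal/mol.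

Now look at each transition state, where the reacting atoms form a ring of five atoms in both members. Ask about N6-C9, on the carbon that carries the varied group, and then about C7-C2. How long is each one, and how far has each come? For those measures, by bond order is meant the Wiberg bond order in the IAO basis, at B3LYP-D3(BJ)/def2-SVP. Comparing the two bonds across the pair, the two members are about the same in the C7-C2 distance, the N6-C9 distance, the share of its change in bond order that C7-C2 has made and the share of its change in bond order that N6-C9 has made, all at the transition state. Along the path, the transition state is early in both members.

Where does the step end? Each member closes a five-membered ring that keeps a double bond between C2 and C9, giving `CC[C@@]1(C)C=C(CC#N)N=N1` and `CC[C@]1(C)C=C(C2OCCO2)N=N1`. For these two ends of the path, the reaction energy in electronic energy between the minima at the two ends of the path at ωB97M-V/def2-TZVP//B3LYP-D3(BJ)/def2-SVP in the gas phase for the cyanomethyl member, -59.8 kcal/mol, is lower than that for the 1,3-dioxolan-2-yl member, -57.5 kcal/mol.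

One last pair of barriers is there for you to set beside the first: the calculation also has an 11.6 kcal/mol barrier in electronic energy above the complex of the two partners at B3LYP-D3(BJ)/def2-SVP in the gas phase for the cyanomethyl member and a 14.3 kcal/mol barrier in electronic energy above the complex of the two partners at B3LYP-D3(BJ)/def2-SVP in the gas phase for the 1,3-dioxolan-2-yl member.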